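Look first at what the forecaster could see, and what it could not. It had the structures, the bonds that change, the level and the medium, and it had no number of the calculation. You start from the same place, with the reaction as drawn: `C=[CH:2][O:6]C.C=[CH:8]N>>C[OH:6].C=[CH:2][C:8](=C)N`. Partner A is `C=[CH:8]N`, which bears H8 and C8, and partner B is `C=[CH:2][O:6]C`, which bears C2 and O6. C8 carries the amino group as well as H8, and O6 is the oxygen of the methoxy group on C2. Which bonds change? C2-C8 forms and O6-H8 forms, while C8-H8 breaks and C2-O6 breaks. At the transition state the reacting atoms form a ring of four atoms: C2, C8, H8 and O6.

What can you reason from that alone? The forecaster reasoned that two bonds breaking and two forming in one tight ring made a poorly allowed thermal path. It thought the orbitals could not all overlap constructively at once, and it expected a penalty at the saddle point. The groups were expected to do little to help. The forecaster argued that conjugation of the oxygen lone pair strengthened C2-O6, and that this stabilisation would be lost on the way to the saddle. The forecaster judged the roles of C8 mismatched, since it would have to give up H8 and bond to C2 at once. The forecaster reasoned from these penalties to a figure for the barrier. At the saddle it expected C2-O6 to be stretched and O6-H8 to be partly made, and it guessed a length for each. The forecaster reasoned that a reaction energy close to zero and the tight ring would force all the bonds to be partly made together, so it expected a central transition state.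

Now to the calculation. The path has a single stage, with a single imaginary frequency of 1395i cm-1. What moves in that mode? O6-H8 makes up 55% of the stretching of the four forming and breaking bonds in the imaginary mode, and C8-H8 makes up 43% of the stretching of the four forming and breaking bonds in the imaginary mode. C2-C8 makes up 0% of the stretching of the four forming and breaking bonds in the imaginary mode, and C2-O6 makes up 1% of the stretching of the four forming and breaking bonds in the imaginary mode.

Take the bond that breaks on partner B. You begin with a C2-O6 distance of 1.36 Å at the reactant end of the path and arrive at a C2-O6 distance of 1.65 Å at the transition state. The forecast of 1.95 Å for C2-O6 was 0.30 Å too long. What of the new bond to H8? It settles at an O6-H8 distance of 0.97 Å at the product end of the path, and the optimised structure holds it at an O6-H8 distance of 1.39 Å at the transition state. For this distance, the forecast of 1.30 Å for O6-H8 was 0.09 Å too short, which counts as a hit. The old bond to hydrogen starts with a C8-H8 distance of 1.10 Å at the reactant end of the path and stands at a C8-H8 distance of 1.29 Å at the transition state. The new carbon-carbon bond shows a C2-C8 distance of 1.68 Å and ends with a C2-C8 distance of 1.47 Å at the product end of the path.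

Bond orders are Wiberg bond orders in the IAO basis and charges are IAO charges, at B3LYP-D3(BJ)/def2-SVP. With that in hand, how far has each bond come? The bond order of C2-C8 at the transition state, 0.73, is larger than that of O6-H8, 0.30, and the bond order of C8-H8 at the transition state, 0.44, is smaller than that of C2-O6, 0.63. Put as progress, C2-C8 stands at 68% of its change in bond order at the transition state, and O6-H8 stands at 36% of its change in bond order. C8-H8 stands at 54% of its change in bond order, and C2-O6 stands at 41% of its change in bond order. On average the four forming and breaking bonds stand at 50% of their change in bond order. The blind forecast that the transition state would be central holds: the transition state is central. Inside that structure, at the transition state, C2-C8 is further along than O6-H8, and at the transition state, C2-O6 is less advanced than C2-C8. As to the sequence, along the path O6-H8 lags behind C2-C8, and along the path C2-O6 lags behind C2-C8. Along the path C8-H8 lags behind C2-C8, and along the path C8-H8 and O6-H8 change together.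

Where does the charge go? On the travelling atom you begin with H8 with a charge of 0.13 e at the reactant end of the path and arrive at H8 with a charge of 0.28 e at the transition state. On its new partner you begin with O6 with a charge of -0.32 e at the reactant end of the path and arrive at O6 with a charge of -0.43 e at the transition state. Between the molecules, partner A has given up 0.27 e of charge at the transition state, and partner B has taken up 0.27 e of charge at the transition state. The frontier orbitals give you one more comparison: the gap from the HOMO of partner A to the LUMO of partner B at B3LYP-D3(BJ)/def2-SVP, 6.4 eV, is smaller than the gap from the HOMO of partner B to the LUMO of partner A at B3LYP-D3(BJ)/def2-SVP, 7.5 eV.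

And the cost? What follows is electronic energy at ωB97M-V/def2-TZVP on geometries from B3LYP-D3(BJ)/def2-SVP in the gas phase wherever nothing else is named, with each barrier counted from the complex of the two partners. Begin with the price of bending the two molecules into the saddle geometry. The electronic distortion energy of partner B at B3LYP-D3(BJ)/def2-SVP in the gas phase, 55.9 kcal/mol, is larger than that of partner A, 37.8 kcal/mol. The 37.8 kcal/mol of electronic energy to distort partner A, the 55.9 kcal/mol of electronic energy to distort partner B and the electronic interaction energy of -7.1 kcal/mol between them add up to the barrier of 86.6 kcal/mol in electronic energy above the separated molecules at B3LYP-D3(BJ)/def2-SVP in the gas phase. The climb itself comes out as a 97.9 kcal/mol barrier in electronic energy above the complex of the two partners at ωB97M-V/def2-TZVP//B3LYP-D3(BJ)/def2-SVP in the gas phase. The blind forecast of 62.0 kcal/mol for the barrier in electronic energy above the complex of the two partners at ωB97M-V/def2-TZVP//B3LYP-D3(BJ)/def2-SVP in the gas phase was 35.9 kcal/mol too low.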